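`CO[C:7](=O)[C@@:4]1(C)[CH:9]=[CH:6][C:1](c2ccccc2F)=[CH:3]1`

Look at the ring first. It has five carbons. C4 is its one saturated carbon, and it carries a methyl group and the ester group, attached through the carbonyl carbon C7. Beside C4 stand C9 and C3, each with one hydrogen, and C1 holds the fluorophenyl group. Here is the step as drawn: `CO[C:7](=O)[C@@:4]1(C)[CH:9]=[CH:6][C:1](c2ccccc2F)=[CH:3]1>>CO[C:7](=O)[C@@H:9]1[C:4](C)=[CH:3][C:1](c2ccccc2F)=[CH:6]1`.

The step drawn here, read from left to right, is a [1,5]-sigmatropic shift of an acyl group around a cyclopentadiene ring.

What changes? C7-C4 breaks and C7-C9 forms. C9 becomes the saturated carbon, with the ester group and its hydrogen, while C4 keeps its methyl group and joins the diene. C4-C3 rises to a double bond and C9-C6 drops to a single bond. C6-C1 rises to a double bond and C1-C3 drops to a single bond.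

How high should this climb be? The forecaster reasoned that an ester carbon should migrate more easily than a plain alkyl carbon, because its empty carbonyl orbital could accept electron density from the ring. It thought the transition state would be a well-stabilised bridged arrangement. And the two ends? The forecaster argued that the product would trade a quaternary carbon for a tertiary one. It expected the methyl group to end up on a more substituted double bond. The step should therefore run downhill.

Before any number, settle the terms: unless something else is named, an energy here is an electronic energy at ωB97M-V/def2-TZVP on geometries from B3LYP-D3(BJ)/def2-SVP in the gas phase, and a barrier is counted from the reactant at its lowest located minimum. For this step the calculation gives a barrier of 31.0 kcal/mol in electronic energy above the reactant at its lowest located minimum at ωB97M-V/def2-TZVP//B3LYP-D3(BJ)/def2-SVP in the gas phase. The blind forecast of 24.0 kcal/mol for the barrier in electronic energy above the reactant at its lowest located minimum at ωB97M-V/def2-TZVP//B3LYP-D3(BJ)/def2-SVP in the gas phase came out 7.0 kcal/mol too low.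

Is that the only number you can call the barrier? Go through the kinds of energy one at a time. First you meet a barrier of 29.4 kcal/mol in electronic energy with zero-point energy above the reactant at its lowest located minimum at ωB97M-V/def2-TZVP//B3LYP-D3(BJ)/def2-SVP in the gas phase. Next comes a barrier of 29.3 kcal/mol in enthalpy above the reactant at its lowest located minimum at ωB97M-V/def2-TZVP//B3LYP-D3(BJ)/def2-SVP in the gas phase. After that you reach a barrier of 30.7 kcal/mol in free energy (harmonic, 1 atm) above the reactant at its lowest located minimum at ωB97M-V/def2-TZVP//B3LYP-D3(BJ)/def2-SVP in the gas phase. Treating the low modes differently brings a barrier of 29.9 kcal/mol in free energy (low modes after Grimme, 1 atm) above the reactant at its lowest located minimum at ωB97M-V/def2-TZVP//B3LYP-D3(BJ)/def2-SVP in the gas phase.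

What is a standard state? For a dissolved species it is the reference concentration at which its free energy is quoted. Change it and you read a barrier of 30.7 kcal/mol in free energy (harmonic, 1 M) above the reactant at its lowest located minimum at ωB97M-V/def2-TZVP//B3LYP-D3(BJ)/def2-SVP in the gas phase. With the other treatment of the low modes you have a barrier of 29.9 kcal/mol in free energy (low modes after Grimme, 1 M) above the reactant at its lowest located minimum at ωB97M-V/def2-TZVP//B3LYP-D3(BJ)/def2-SVP in the gas phase.

Now keep the geometries and change the level. The barrier in electronic energy above the reactant at its lowest located minimum in the gas phase, always with the saddle point and the minima on both sides as optimised at B3LYP-D3(BJ)/def2-SVP, comes to 29.1 kcal/mol at B3LYP-D3(BJ)/def2-SVP, 29.1 kcal/mol at M06-2X/6-31G(d), 27.9 kcal/mol at PBE0-D3(BJ)/def2-TZVP, 30.1 kcal/mol at ωB97X-D/def2-SVP and 31.0 kcal/mol at ωB97M-V/def2-TZVP. How far does each level move from the geometry's own? In electronic energy in the gas phase, the change from B3LYP-D3(BJ)/def2-SVP to M06-2X/6-31G(d)//B3LYP-D3(BJ)/def2-SVP moves the barrier, counted from the reactant at its lowest located minimum, by 0.0 kcal/mol, which counts as about the same. In electronic energy in the gas phase, the change from B3LYP-D3(BJ)/def2-SVP to PBE0-D3(BJ)/def2-TZVP//B3LYP-D3(BJ)/def2-SVP lowers the barrier, counted from the reactant at its lowest located minimum, by 1.2 kcal/mol.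

Where does the step lead? The path ends with a -2.9 kcal/mol reaction energy in electronic energy between the minima at the two ends of the path at ωB97M-V/def2-TZVP//B3LYP-D3(BJ)/def2-SVP in the gas phase. A second count gives a -3.2 kcal/mol reaction energy in electronic energy between the separate, relaxed molecules of the two sides at ωB97M-V/def2-TZVP//B3LYP-D3(BJ)/def2-SVP in the gas phase. The geometry's own level has a -3.5 kcal/mol reaction energy in electronic energy between the minima at the two ends of the path at B3LYP-D3(BJ)/def2-SVP in the gas phase. The blind forecast of -4.0 kcal/mol for the reaction energy in electronic energy between the separate, relaxed molecules of the two sides at ωB97M-V/def2-TZVP//B3LYP-D3(BJ)/def2-SVP in the gas phase came out 0.8 kcal/mol too low, which counts as a hit.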